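Notes to self on one saddle point and its many numbers. Two bonds have to form in `CC(=O)[N-:3]/[N+:2](C)=[N:9]/C.C[C:6]#[C:4]CC#N>>CC(=O)[N:3]1[N:2](C)[N:9](C)[C:6](C)=[C:4]1CC#N`: N9-C6 and N3-C4. No bond breaks as drawn. N9-N2 drops to a single bond, and C6-C4 goes from triple to double. Reading the structures: N3 carries the acetyl group and the formal negative charge, N2 carries a methyl group and the formal positive charge, and N9 carries the other methyl group. On the alkyne, C6 carries a methyl group and C4 the cyanomethyl group. N9 bonds to C6 and N3 bonds to C4, so the drawn product has a ring of five atoms: N3, N2, N9, C6 and C4.

The step drawn here, read from left to right, is a 1,3-dipolar cycloaddition of an azimine to an alkyne.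

Open questions for later me. How high is the barrier of this step? When somebody quotes "the barrier", which number do they mean? How far apart do the numbers for one and the same saddle point lie?

The level is ωB97M-V/def2-TZVP//B3LYP-D3(BJ)/def2-SVP in the gas phase and the energies are given in electronic energy, unless something else is named; a barrier is counted from the separated molecules. My reference number for this saddle point is an 8.8 kcal/mol barrier in electronic energy above the separated molecules at ωB97M-V/def2-TZVP//B3LYP-D3(BJ)/def2-SVP in the gas phase.

Zero-point energy is the vibrational energy that a molecule keeps even in its lowest vibrational state. With that term included, the calculation has a 10.2 kcal/mol barrier in electronic energy with zero-point energy above the separated molecules at ωB97M-V/def2-TZVP//B3LYP-D3(BJ)/def2-SVP in the gas phase. As a shift, going from electronic energy to electronic energy with zero-point energy at B3LYP-D3(BJ)/def2-SVP in the gas phase raises the barrier, counted from the separated molecules, by 1.4 kcal/mol.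

Enthalpy is the next kind, and the saddle point comes to a 9.5 kcal/mol barrier in enthalpy above the separated molecules at ωB97M-V/def2-TZVP//B3LYP-D3(BJ)/def2-SVP in the gas phase. In shift terms, going from electronic energy to enthalpy at B3LYP-D3(BJ)/def2-SVP in the gas phase moves the barrier, counted from the separated molecules, by 0.7 kcal/mol, which counts as about the same.

Free energy is next, where the calculation reaches a 24.8 kcal/mol barrier in free energy (harmonic, 1 atm) above the separated molecules at ωB97M-V/def2-TZVP//B3LYP-D3(BJ)/def2-SVP in the gas phase. For the shift, going from electronic energy to free energy (harmonic, 1 atm) at B3LYP-D3(BJ)/def2-SVP in the gas phase raises the barrier, counted from the separated molecules, by 16.0 kcal/mol.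

Now the treatment of the low modes: the saddle point has a 24.8 kcal/mol barrier in free energy (low modes after Grimme, 1 atm) above the separated molecules at ωB97M-V/def2-TZVP//B3LYP-D3(BJ)/def2-SVP in the gas phase. Written as a shift, going from electronic energy to free energy (low modes after Grimme, 1 atm) at B3LYP-D3(BJ)/def2-SVP in the gas phase raises the barrier, counted from the separated molecules, by 16.0 kcal/mol.

Last comes the standard state. The harmonic treatment now gives a 22.9 kcal/mol barrier in free energy (harmonic, 1 M) above the separated molecules at ωB97M-V/def2-TZVP//B3LYP-D3(BJ)/def2-SVP in the gas phase. For this one, going from electronic energy to free energy (harmonic, 1 M) at B3LYP-D3(BJ)/def2-SVP in the gas phase raises the barrier, counted from the separated molecules, by 14.1 kcal/mol. The Grimme treatment at that standard state gives a 22.9 kcal/mol barrier in free energy (low modes after Grimme, 1 M) above the separated molecules at ωB97M-V/def2-TZVP//B3LYP-D3(BJ)/def2-SVP in the gas phase. Its shift: going from electronic energy to free energy (low modes after Grimme, 1 M) at B3LYP-D3(BJ)/def2-SVP in the gas phase raises the barrier, counted from the separated molecules, by 14.1 kcal/mol.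

Where does the step lead? The step carries a reaction energy of -50.9 kcal/mol in electronic energy between the minima at the two ends of the path at ωB97M-V/def2-TZVP//B3LYP-D3(BJ)/def2-SVP in the gas phase. It also carries a reaction energy of -49.0 kcal/mol in electronic energy between the minima at the two ends of the path at B3LYP-D3(BJ)/def2-SVP in the gas phase.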